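The forecaster had before it the two drawn molecules, the product, the list of bonds that change, and the level and medium of the question; it had no computed energy, length or bond order. In the names used below, partner A is `CC[C:9](C)=[N+:3]=[N-:7]`, which bears N3, N7 and C9, and partner B is `[CH:6]#[C:2]OC`, which bears C2 and C6. The whole change, with labels on the reacting atoms, is `CC[C:9](C)=[N+:3]=[N-:7].CO[C:2]#[CH:6]>>CC[C@:9]1(C)[N:3]=[N:7][C:2](OC)=[CH:6]1`. In the drawing of partner A, C9 carries an ethyl group and a methyl group and is joined to N3, which is joined in turn to the terminal N7. In partner B, C2 carries the methoxy group and C6 is the terminal carbon with one hydrogen. C9-C6 forms and N7-C2 forms, so a ring closes. The product is a ring of five atoms in which the two nitrogens are neighbours and C9 has four carbon or nitrogen substituents.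

From these structures the forecaster reasoned toward a barrier. It thought that the two alkyl groups make the carbon end of the dipole a donor. It reasoned that the methoxy group makes the alkyne a donor as well. To the forecaster this pairing was electronically mismatched, so the barrier should lie on the high side for this class of reaction. The forecaster expected a further cost from the two substituents on the dipole carbon as the quaternary centre is made. It also expected a penalty for tightening two free partners into a cyclic arrangement, counted from their weak complex.

On the geometry, the forecaster argued that the dipole carbon is the nucleophilic end and that the terminal alkyne carbon has the largest share of the alkyne's occupied orbital. The carbon-carbon contact should therefore be the shorter of the two. The forecaster judged the terminal nitrogen a weaker nucleophile, so the nitrogen-carbon contact was expected to be the longer. With both contacts pictured as partly made to a like degree, the transition state would be central on the path.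

The optimised saddle point is a ring of five reacting atoms, and along the path the bonds change in one stage. The carbon-carbon contact is taken up at the start: the structure has C9-C6 measuring 2.26 Å at the transition state, against C9-C6 measuring 1.50 Å at the product end of the path. The blind forecast of 2.30 Å for C9-C6 at the transition state is 0.04 Å longer than the calculated value and counts as a hit. The other closing contact joins the terminal nitrogen to the carbon that bears the methoxy group, and the geometry shows N7-C2 measuring 2.47 Å, beside N7-C2 measuring 1.43 Å at the product end of the path. On this second distance, the blind forecast of 2.45 Å for N7-C2 at the transition state is 0.02 Å shorter than the calculated value and counts as a hit.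

Lengths say where the atoms stand; bond orders say how much bonding is there. A word on definitions is needed: by bond order is meant the Wiberg bond order in the IAO basis, by charge the IAO charge, at B3LYP-D3(BJ)/def2-SVP. At the saddle point, the bond order of N7-C2 at the transition state, 0.20, is smaller than that of C9-C6, 0.27. Of the bonds already present in the partners, the analysis finds C9-N3 with a bond order of 1.31 at the transition state, N3-N7 with a bond order of 2.26 and C6-C2 with a bond order of 2.48. Set against the full change from one end of the path to the other, C9-C6 has made 26% of its change in bond order, and N7-C2 has made 18% of its change in bond order. For the pair, the two forming bonds have made 22% of their change in bond order on average. As to the place of the saddle point on the path, the blind forecast that the transition state would be central does not hold: the saddle point is early.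

The question of electron flow between the molecules comes next. Among the frontier orbitals, the gap from the HOMO of partner B to the LUMO of partner A at B3LYP-D3(BJ)/def2-SVP, 5.6 eV, is smaller than the gap from the HOMO of partner A to the LUMO of partner B at B3LYP-D3(BJ)/def2-SVP, 6.7 eV. In the charge count, partner A has given up 0.11 e of charge at the transition state.

What remains is the height of the climb. The convention is this: unless something else is named, an energy here is a free energy (low modes after Grimme, 1 atm) at ωB97M-V/def2-TZVP on geometries from B3LYP-D3(BJ)/def2-SVP in the gas phase, and a barrier is counted from the complex of the two partners. The cost of reaching the saddle point can be split into the bending of each molecule and what the bent molecules get back from each other: the 12.7 kcal/mol of electronic energy to distort partner A, the 11.0 kcal/mol of electronic energy to distort partner B and the electronic interaction energy of -14.3 kcal/mol between them add up to the barrier of 9.4 kcal/mol in electronic energy above the separated molecules at B3LYP-D3(BJ)/def2-SVP in the gas phase. Between the minima, the ring closure comes with a reaction energy in free energy (low modes after Grimme, 1 atm) between the minima at the two ends of the path at ωB97M-V/def2-TZVP//B3LYP-D3(BJ)/def2-SVP in the gas phase that comes to -57.2 kcal/mol. For the climb itself the calculation gives a 19.2 kcal/mol barrier in free energy (low modes after Grimme, 1 atm) above the complex of the two partners at ωB97M-V/def2-TZVP//B3LYP-D3(BJ)/def2-SVP in the gas phase. The blind forecast of 24.0 kcal/mol for the barrier in free energy (low modes after Grimme, 1 atm) above the complex of the two partners at ωB97M-V/def2-TZVP//B3LYP-D3(BJ)/def2-SVP in the gas phase lies 4.8 kcal/mol over the calculated value.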